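`CO[CH2:7][C@H:5](C#N)[O:8][CH:2]=[O:1]>>CO/[CH:7]=[CH:5]\C#N.[O:8]=[CH:2][OH:1]`

`N#C[C@H:5]([CH2:7]C(F)(F)F)[O:8][CH:2]=[O:1]>>N#C/[CH:5]=[CH:7]\C(F)(F)F.[O:8]=[CH:2][OH:1]`

Read from left to right, both reactions drawn here are of one class: each is an ester pyrolysis (syn elimination of an acid from a carboxylic or carbonic ester).

Same in both: a formate ester on a carbon that bears a cyano group. C5 carries the cyano group, one hydrogen and O8, and O8 links it to the formyl carbon C2, whose carbonyl oxygen is O1. Next to C5 sits C7, which carries H7. The bond changes are identical for the methoxy member and the trifluoromethyl member: the new bond H7-O1 forms, H7-C7 breaks and C5-O8 breaks. C7-C5 rises to a double bond, O8-C2 rises to a double bond, and C2-O1 drops to a single bond. At the transition state the reacting atoms form a ring of six atoms: C7, H7, O1, C2, O8 and C5. One group differs, and it stands on C7, the ring atom whose bond to H7 breaks. In the methoxy member that group is joined to C7 through its oxygen; in the trifluoromethyl member, through its carbon. Products: formic acid, built from C2, O1, O8 and H7, in both reactions, plus an alkene across C5 and C7 with the cyano group on C5 and the varied group on C7.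

The geometries come from the gas phase for both media; the kind of energy and the level stay the same throughout: electronic energy, at B3LYP-D3(BJ)/def2-SVP; the zero of both barriers is the reactant at its lowest located minimum; no lower barrier is named where the two lie within 1.0 kcal/mol.

In the gas phase the barrier is 49.8 kcal/mol for the methoxy member and 47.6 kcal/mol for the trifluoromethyl member; between the two lies a gap of 2.2 kcal/mol, the trifluoromethyl member being the lower.

The methoxy member comes to a barrier of 49.3 kcal/mol in a conductor-like polarizable continuum model of toluene, the trifluoromethyl member to one of 47.7 kcal/mol; the gap is 1.6 kcal/mol, and the lower barrier is the trifluoromethyl member's.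

The methoxy member's barrier moves by -0.5 kcal/mol from the gas phase to the conductor-like model of toluene, the trifluoromethyl member's by +0.1 kcal/mol; the trifluoromethyl member's barrier less the methoxy member's makes a gap of -2.2 kcal/mol before the change and of -1.6 kcal/mol after, a move of 0.6 kcal/mol.

With 204 pairs of 220 reactions of this class counted, the same change of medium moves a barrier by 0.3 kcal/mol in the median and a pair's gap by 0.4 kcal/mol, sizes without sign; eight of ten gaps move by 0.8 kcal/mol or less; where the gap is called in the gas phase, in 146 pairs, the order holds in the conductor-like model of toluene in 141, turns in none and is too close to call in 5; the class's count takes in this pair too.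

When a further pair of the class is taken up, what the gap is in the gas phase serves as the estimate in the conductor-like model of toluene, and eight of ten stay within 0.8 kcal/mol of that; a barrier by itself moves by 0.3 kcal/mol in the median, no further than a gap (0.4 kcal/mol); none of these numbers says how accurate the continuum model is.

For this pair the gap's move is 0.6 kcal/mol: within the 0.8 kcal/mol that covers eight cases of ten; and the order stands: the lower barrier is the trifluoromethyl member's in the gas phase and in the conductor-like model of toluene.

How often such an estimate holds was counted on some computed cases of the class; for further cases it may hold less often.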